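`[CH2:5]([C:3](=[O:6])[N:2]([CH3:4])[CH3:1])[C@H]1CN(C)CC[C@@H]1c1ccc(cc1)Cl`

The methyl groups C1 and C4 sit on N2, while O6 and the methylene C5 sit on C3, in `[CH2:5]([C:3](=[O:6])[N:2]([CH3:4])[CH3:1])[C@H]1CN(C)CC[C@@H]1c1ccc(cc1)Cl`. C5 ties this unit to a carbon of a piperidine ring, with one ring carbon between that point and the ring nitrogen. The ring carbon next door bears a para-chlorophenyl group, and the ring nitrogen bears a methyl group of its own. The motion is a turn around the bond from carbon to nitrogen of a tertiary amide. Start and end are drawn alike, and the methyl groups on N2 are the pair to follow. Both energies and geometries were computed with OrbMol v2, which is a neural network potential. The drawing leaves several questions open. Which methyl group holds the side of O6 at each end? Where do those groups go on the way over? How does N2 change shape? How far does C3-N2 stretch, and do C3-O6 and C3-C5 respond? Does anything else turn along with the axis? What does the passage cost, in electronic energy and in free energy?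

The answers come in that order, beginning with the torsions. The side of O6 is held by C4 in the form it leaves and by C1 in the form it reaches. The torsion O6-C3-N2-C4 reads 64° in the transition state, against about -5° in the form it leaves and about 170° in the form it reaches. The dihedral angle O6-C3-N2-C1 moves from about -175° through -58° at the saddle to about 5°. At the transition state both groups on N2 lean toward O6, one on each face of the carbonyl plane. Next comes the nitrogen. The total of the bond angles around N2 reads about 330° in the transition structure, against 360° in the form it leaves and 359° in the form it reaches. Now the axis itself. C3-N2 reads 1.45 Å at the saddle point, against 1.36 Å in the form it leaves and 1.36 Å in the form it reaches. Only one of the two paths over the top was computed. Then the bonds at C3. C3-O6 moves from 1.23 Å in the form it leaves to 1.20 Å in the transition structure and to 1.22 Å in the form it reaches. C3-C5 is 1.52 Å in the form it leaves, 1.50 Å at the saddle and 1.52 Å in the form it reaches. A turn about C5-C3 comes with the motion. OrbMol v2 imitates ωB97M-V in def2-TZVPD. Last come the energies. Energies are gas-phase electronic energy, measured from the starting minimum, unless said otherwise. The passage from the starting form costs a 15.2 kcal/mol barrier in electronic energy. The path began from a single initial conformer. The saddle point also carries a barrier of 15.0 kcal/mol in free energy (298 K, one atmosphere, Grimme's treatment of low modes). The end lies at 0.7 kcal/mol in electronic energy against the start, which counts as level. In free energy at 298 K, end minus start is -0.1 kcal/mol.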